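The first partner, `CC(=O)[C:3]#[N+:6][O-:2]`, is a chain of three reacting atoms: the carbon C3, the nitrogen N6 with a formal positive charge, and the terminal oxygen O2 with a formal negative charge. C3 carries an acetyl group, so a carbonyl carbon sits directly next to one reacting end. O2 carries nothing but its bond to N6.

The second partner, `C[C:4](C)=[CH2:7]`, is an alkene with two unlike ends. C4 bears two methyl groups. C7 is a plain methylene end with two hydrogens.

The product is `CC(=O)[C:3]1=[N:6][O:2][C:4](C)(C)[CH2:7]1`. In it the methylene carbon is joined to the acetyl-bearing carbon, and the oxygen is joined to the carbon with the two methyl groups. Two bonds form: C3-C7 is a new bond between carbons, and O2-C4 is a new bond between oxygen and carbon. The triple bond C3-N6 drops to a double bond, and the double bond C7-C4 drops to a single bond. The drawn product holds a ring of five atoms, with the acetyl group outside it and both methyl groups on the ring carbon next to oxygen.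

What remains open can be put as questions. Where on the path does the energy reach its top, and how high is that top? Where do the two pairs of atoms stand there? Do the two new bonds change together or one after the other?

Two conventions are needed for the answers. For the energies: unless something else is named, an energy here is an electronic energy at B3LYP-D3(BJ)/def2-SVP in the gas phase, and a barrier is counted from the complex of the two partners. For the bonds: bond orders are Wiberg bond orders in the IAO basis.

Start at the saddle point, where the reacting atoms form a ring of five atoms, and look at the two gaps that are to close, one at the methylene end and one at the dimethyl end. In the calculation, 22% into the stretch of the path in which the bonds change, the electronic energy at B3LYP-D3(BJ)/def2-SVP in the gas phase stands at 11.5 kcal/mol above the complex of the two partners; C3-C7 is 2.21 Å long (bond order 0.26), O2-C4 is 2.70 Å long (0.12).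

How high is the climb, then? The path's own level gives a barrier of 11.5 kcal/mol in electronic energy above the complex of the two partners at B3LYP-D3(BJ)/def2-SVP in the gas phase. A second energy on the same geometry comes out as a barrier of 14.3 kcal/mol in electronic energy above the complex of the two partners at ωB97M-V/def2-TZVP//B3LYP-D3(BJ)/def2-SVP in the gas phase.

Now the question of sequence. Followed from the reactant end to the product end, along the path C3-C7 changes before O2-C4.

What is left to look at is the product end of the stretch, where the ring is to be compared with its drawn form: how long is each new bond there, and where does the energy stand? The computed path shows that 97% into the stretch of the path in which the bonds change, the electronic energy at B3LYP-D3(BJ)/def2-SVP in the gas phase stands at 36.4 kcal/mol below the complex of the two partners; C3-C7 is 1.52 Å long (bond order 0.98), O2-C4 is 1.68 Å long (0.76).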